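The forecaster thought first of the triazine ring as electron-poor and of the alkyne as unactivated.

What is the step? It is drawn as `c1ccc(-[c:1]2nc[cH:5][n:6][n:2]2)cc1.C1CC1[C:7]#[CH:3]>>c1ccc(-[c:1]2nc[cH:5][cH:3][c:7]2C2CC2)cc1.[N:6]#[N:2]`. Partner A is `c1ccc(-[c:1]2nc[cH:5][n:6][n:2]2)cc1`, which bears C1, N2, C5 and N6, and partner B is `[CH:3]#[C:7]C1CC1`, which bears C3 and C7. As drawn, from left to right, this step is a Diels-Alder reaction of a triazine or pyridazine with an alkyne in which dinitrogen leaves in the same kinetic step. From the saddle point the path followed at this level leads down to the aromatic ring and N2 and passes the bicyclic adduct's geometry without stopping at a minimum.

Which atoms take part? Partner A has a six-membered ring. In that ring N2 and N6 are neighbours, with N2 bonded to C1 and N6 bonded to C5. C1 bears the phenyl group. In partner B, C7 bears the cyclopropyl group and C3 is the terminal alkyne carbon. Two bonds form, C1-C7 and C5-C3, and two break, C1-N2 and N6-C5. N2 and N6 leave as dinitrogen, and the new ring of the product holds C1, C5, C3 and C7.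

How high should the climb be? The forecaster expected the phenyl group on C1 to be mildly conjugating. It expected the cyclopropyl group on C7 to be a weak donor. Neither group was thought to activate the alkyne strongly. The forecaster reasoned that the barrier would depend on how willingly the ring would accept the alkyne.

How far should the two breaking bonds have stretched at the transition state? The forecaster pictured the carbon-carbon bonds forming first. It assumed that the loss of dinitrogen would begin only once the bicyclic framework was partly assembled. Both C1-N2 and N6-C5 should then be only moderately stretched and remain well within bonding range. Each should reach roughly the length of a single carbon-nitrogen bond or go slightly beyond it. The forecaster expected C1-N2 to be stretched a little further than N6-C5 since the new bond at C1 should form later in the motion, a mistaken inference, as later bonding at a carbon tends to leave its ring bonds less stretched.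

What should the transition state look like? Forming distances that stay long and breaking bonds that stay short should give an early transition state. A large release of dinitrogen was expected to come only after it. To the forecaster the structure at the top would resemble the reactant complex far more than the products.

How high is the climb in the calculation? Barriers are counted from the complex of the two partners; unless something else is named they are given in electronic energy, in the gas phase, at ωB97M-V/def2-TZVP//B3LYP-D3(BJ)/def2-SVP. Starting from the separated molecules, the calculation gives a barrier of 18.1 kcal/mol in electronic energy above the separated molecules at B3LYP-D3(BJ)/def2-SVP in the gas phase. For the step itself the climb comes out as a barrier of 29.1 kcal/mol in electronic energy above the complex of the two partners at ωB97M-V/def2-TZVP//B3LYP-D3(BJ)/def2-SVP in the gas phase. The blind forecast of 27.0 kcal/mol for the barrier in electronic energy above the complex of the two partners at ωB97M-V/def2-TZVP//B3LYP-D3(BJ)/def2-SVP in the gas phase was 2.1 kcal/mol too low.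

What does that climb pay for? Reshaping one molecule costs an electronic distortion energy of partner A of 20.6 kcal/mol at B3LYP-D3(BJ)/def2-SVP in the gas phase. Reshaping the other costs an electronic distortion energy of partner B of 13.0 kcal/mol at B3LYP-D3(BJ)/def2-SVP in the gas phase. Set against both stands an electronic interaction energy of -15.6 kcal/mol between the two distorted partners at the transition state at B3LYP-D3(BJ)/def2-SVP in the gas phase.

And the balance of the whole step? It comes to a reaction energy of -92.7 kcal/mol in electronic energy between the minima at the two ends of the path at ωB97M-V/def2-TZVP//B3LYP-D3(BJ)/def2-SVP in the gas phase.

How far has C1-N2 stretched? The path opens with C1-N2 measuring 1.34 Å at the reactant end of the path and moves on to C1-N2 measuring 1.38 Å at the transition state. The forecast of 1.47 Å for C1-N2 was 0.09 Å too long, which counts as a hit.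

Next comes the other bond that breaks. The bond to C5 begins with N6-C5 measuring 1.33 Å at the reactant end of the path and goes on to N6-C5 measuring 1.39 Å at the transition state. The forecast of 1.43 Å for N6-C5 was 0.04 Å too long, which counts as a hit.

And the bonds that form? C1-C7 at the transition state, 2.47 Å, is longer than C5-C3, 1.96 Å. The finished ring has C1-C7 measuring 1.42 Å at the product end of the path and C5-C3 measuring 1.39 Å.

How does the path run? The path runs in two stages through a single transition state, with no minimum between them. Along the path C5-C3 changes before C1-N2, and along the path C5-C3 changes before N6-C5. Along the path N6-C5 and C1-N2 change together.

How far have the bonds come at the transition state? The charges are IAO charges and the bond orders are of Wiberg's kind, in the IAO basis, at B3LYP-D3(BJ)/def2-SVP. For the new carbon-carbon bonds, the bond order of C5-C3 at the transition state, 0.46, is larger than that of C1-C7, 0.22. For the ring bonds that break, the bond order of C1-N2 at the transition state, 1.23, and that of N6-C5, 1.20, are about the same. The calculation also follows N2-N6 and C7-C3, with a bond order of 1.62 for N2-N6 at the transition state and a bond order of 2.38 for C7-C3. Counted as progress on the new bonds, C5-C3 stands at 32% of its change in bond order, and C1-C7 stands at 17% of its change in bond order. On the ring bonds, C1-N2 stands at 12% of its change in bond order, and N6-C5 stands at 19% of its change in bond order. The step shows a synchronicity of 0.80 at the transition state. On average the four forming and breaking bonds stand at 20% of their change in bond order at the transition state. The blind forecast that the transition state would be early holds: this is an early transition state.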